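As drawn, `C[C:4](=O)[OH:2]` carries on its carbonyl carbon C4 a methyl group, the carbonyl oxygen and the hydroxyl oxygen O2. Its partner, `N[CH:7](N)O`, has a single carbon, C7, which bears two amino groups, a hydroxyl group and the hydrogen H7. The products are `C[C:4](=O)[C:7](N)(N)O` and `[OH2:2]`. Reading one side against the other gives the bookkeeping of the step. The bond C7-C4 forms and joins the two carbon skeletons, while C4-O2 breaks and releases the hydroxyl group from the acyl carbon. The bond C7-H7 breaks, and H7-O2 forms, so that the departing hydroxyl group leaves as a molecule of water. The carbonyl oxygen, the methyl group and the three heteroatom groups on C7 are drawn alike on both sides.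

At the saddle point the reacting atoms C7, C4, O2 and H7 form a ring of four atoms. The saddle point and the minima on both sides were optimised at B3LYP-D3(BJ)/def2-SVP in the gas phase; every other level discussed below is a single-point evaluation on those structures.

Two questions are open. How high is the barrier for this exchange of four bonds, and how does the number differ from one level to another? On conventions: what follows is electronic energy at B3LYP-D3(BJ)/def2-SVP in the gas phase wherever nothing else is named, with each barrier counted from the separated molecules.

For the geometry's own level the computation yields a 73.4 kcal/mol barrier in electronic energy above the separated molecules at B3LYP-D3(BJ)/def2-SVP in the gas phase. With the dispersion term left out, the result is a 79.5 kcal/mol barrier in electronic energy above the separated molecules at B3LYP/def2-SVP//B3LYP-D3(BJ)/def2-SVP in the gas phase. The next level in the series gives an 80.0 kcal/mol barrier in electronic energy above the separated molecules at M06-2X/def2-TZVP//B3LYP-D3(BJ)/def2-SVP in the gas phase. The fourth level returns a 79.6 kcal/mol barrier in electronic energy above the separated molecules at ωB97M-V/def2-TZVP//B3LYP-D3(BJ)/def2-SVP in the gas phase.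

The reaction energies are a separate matter. The geometry's own level has a reaction energy in electronic energy between the separate, relaxed molecules of the two sides at B3LYP-D3(BJ)/def2-SVP in the gas phase that comes to 14.7 kcal/mol. Its counterpart stripped of the dispersion term has a reaction energy in electronic energy between the separate, relaxed molecules of the two sides at B3LYP/def2-SVP//B3LYP-D3(BJ)/def2-SVP in the gas phase that comes to 17.7 kcal/mol. Then comes a reaction energy in electronic energy between the separate, relaxed molecules of the two sides at M06-2X/def2-TZVP//B3LYP-D3(BJ)/def2-SVP in the gas phase that comes to 12.1 kcal/mol. The series closes with a reaction energy in electronic energy between the separate, relaxed molecules of the two sides at ωB97M-V/def2-TZVP//B3LYP-D3(BJ)/def2-SVP in the gas phase that comes to 11.3 kcal/mol.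

What remains are the shifts of the barrier against the geometry's own level, in the same order. As for the dispersion correction, at B3LYP-D3(BJ)/def2-SVP, in electronic energy, the D3(BJ) dispersion term lowers the barrier, counted from the separated molecules, by 6.1 kcal/mol. In electronic energy in the gas phase, the change from B3LYP-D3(BJ)/def2-SVP to M06-2X/def2-TZVP//B3LYP-D3(BJ)/def2-SVP raises the barrier, counted from the separated molecules, by 6.6 kcal/mol. In electronic energy in the gas phase, the change from B3LYP-D3(BJ)/def2-SVP to ωB97M-V/def2-TZVP//B3LYP-D3(BJ)/def2-SVP raises the barrier, counted from the separated molecules, by 6.2 kcal/mol.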